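Which groups sit on or next to the reacting atoms of `CO[C:7]1=[C:6](C(C)=O)[C@@H:8]2CC[C@H:5]1[C:1]2=[O:3]>>CO[C:7]1=[CH:5]CC[CH:8]=[C:6]1C(C)=O.[C-:1]#[O+:3]`? On the left stands a bicyclic ketone, `CO[C:7]1=[C:6](C(C)=O)[C@@H:8]2CC[C@H:5]1[C:1]2=[O:3]`. C7 carries a methoxy group and C6 an acetyl group, and a double bond joins C6 and C7. C5 and C8 each carry one hydrogen and one methylene group. C5 is the neighbour of C7, the carbon with the methoxy group, and C8 is the neighbour of C6, the carbon with the acetyl group. C1 carries no hydrogen and no substituent: its partners are O3, C5 and C8.

The step drawn here, read from left to right, is a cheletropic loss of carbon monoxide from a cyclic ketone to a diene.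

How are the atoms of the ketone linked? Three bridges run between C5 and C8. One is C1 alone, one is the pair C7 and C6, and one is the pair of methylene groups. The ring drawn through the pair C7 and C6 and through the two methylene groups has six members, and C1 spans it.

Which bonds are cut? C8-C1 breaks and C5-C1 breaks. These two bonds are all that tie the carbonyl carbon to the skeleton, so C1 and O3 leave as a separate molecule. One molecule on the left gives two on the right. No pair of atoms that stands unbonded in the ketone ends up bonded.

What happens to the bonds that remain? C8-C6 rises to a double bond. C7-C5 rises to a double bond. C6-C7 drops to a single bond. C1-O3 is drawn as a double bond in the ketone and as a triple bond in the small product, with a formal negative charge on C1 and a formal positive charge on O3.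

What stands on the right? The larger product is `CO[C:7]1=[CH:5]CC[CH:8]=[C:6]1C(C)=O`, a six-membered ring that holds the diene: C8 and C5 are its end carbons, and C6 and C7 are its inner carbons. The acetyl group is still on C6 and the methoxy group is still on C7. C5 and C8 each keep one hydrogen and one methylene group. The small product is carbon monoxide, `[C-]#[O+]`.

A bond's progress is the share made of its change in Wiberg bond order from end to end of the path; the energies, electronic, in the gas phase, at B3LYP-D3(BJ)/def2-SVP, count from the minimum at the reactant end of the path.

35.7 kcal/mol is the barrier, +9.9 kcal/mol the reaction energy.

At the saddle point C8-C1 measures 1.97 Å (bond order 0.46) and C5-C1 measures 2.32 Å (bond order 0.27).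

There the two breaking bonds have come 60% of their way on the mean; in its class, 333 steps computed alike, the median is 58% and eight of ten lie between 56% and 60%: this step lies at the upper edge of that span, within a point of its end.

Of these steps the half with a reaction energy of +28.4 kcal/mol or under has its saddle points at a median of 57%, the other half at 58%: within a point of each other: in this class the two halves do not part; this step is of the less uphill half.

Three classes, computed alike and ordered by their median reaction energies, each with that median and, behind it, the median of how far the bonds have come at its saddle points: 118 steps of the kind a 1,3-dipolar cycloaddition of a nitrile oxide to an alkyne: -76.2 kcal/mol, 18%; 66 steps of the kind a transfer of two hydrogens from formic acid to a carbonyl group, drawn as one step: -17.7 kcal/mol, 42%; this step's own class, 333 steps: +28.4 kcal/mol, 58%.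

In this step's class the bonds have come within 2 points of the class's median in eight of ten or more of the steps: so much to allow for on a next step of the class.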